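The four-membered ring of `C[N:4]1[C:8](=O)[CH2:9][C@@:3]1(C)c1cccnc1` holds N4, C8, C9 and C3. N4 carries a methyl group and is bonded to both C3 and C8. C8 carries the carbonyl oxygen and stands between N4 and C9. C9 is a methylene group, and its other ring neighbour is C3. C3 carries a methyl group and a pyridine ring.

What do the two sides of the step look like, and which bonds change? The reaction as drawn is `C[N:4]1[C:8](=O)[CH2:9][C@@:3]1(C)c1cccnc1>>C[N:4]=[C:8]=O.C[C:3](c1cccnc1)=[CH2:9]`. Two bonds must break, C9-C8 and C3-N4. C9-C3 rises to a double bond in the alkene, and N4-C8 rises to a double bond in the isocyanate. The step drawn here, read from left to right, is a [2+2] cycloreversion of a beta-lactam to an alkene and an isocyanate.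

The saddle point of this step and the minima on both sides were optimised at B3LYP-D3(BJ)/def2-SVP, and each further level is a single point on those geometries. How high is the barrier at the geometry's own level, what does each further level give, and how far apart do the levels stand? What follows is electronic energy at B3LYP-D3(BJ)/def2-SVP in the gas phase, with each barrier counted from the reactant at its lowest located minimum, wherever nothing else is named. The opening of the ring faces a barrier that comes to 45.8 kcal/mol above the reactant at its lowest located minimum, in electronic energy at B3LYP-D3(BJ)/def2-SVP in the gas phase.

What of the other levels? Staying with one functional, the calculation arrives at a barrier that comes to 45.3 kcal/mol above the reactant at its lowest located minimum, in electronic energy at B3LYP/def2-SVP//B3LYP-D3(BJ)/def2-SVP in the gas phase. A change of basis set brings a barrier that comes to 43.3 kcal/mol above the reactant at its lowest located minimum, in electronic energy at B3LYP-D3(BJ)/6-31G(d)//B3LYP-D3(BJ)/def2-SVP in the gas phase. Another functional on the original basis set gives a barrier that comes to 52.3 kcal/mol above the reactant at its lowest located minimum, in electronic energy at PBE0-D3(BJ)/def2-SVP//B3LYP-D3(BJ)/def2-SVP in the gas phase. The final two levels share one basis set. One of them comes out with a barrier that comes to 50.0 kcal/mol above the reactant at its lowest located minimum, in electronic energy at M06-2X/def2-TZVP//B3LYP-D3(BJ)/def2-SVP in the gas phase. The other comes out with a barrier that comes to 51.0 kcal/mol above the reactant at its lowest located minimum, in electronic energy at ωB97M-V/def2-TZVP//B3LYP-D3(BJ)/def2-SVP in the gas phase.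

Where do the isocyanate and the alkene lie, once apart, relative to the ring? The starting value is a reaction energy of 17.8 kcal/mol between the separate, relaxed molecules of the two sides, in electronic energy at B3LYP-D3(BJ)/def2-SVP in the gas phase. Beside it stand a reaction energy of 10.5 kcal/mol between the separate, relaxed molecules of the two sides, in electronic energy at B3LYP/def2-SVP//B3LYP-D3(BJ)/def2-SVP in the gas phase and a reaction energy of 18.1 kcal/mol between the separate, relaxed molecules of the two sides, in electronic energy at B3LYP-D3(BJ)/6-31G(d)//B3LYP-D3(BJ)/def2-SVP in the gas phase. Next comes a reaction energy of 26.5 kcal/mol between the separate, relaxed molecules of the two sides, in electronic energy at PBE0-D3(BJ)/def2-SVP//B3LYP-D3(BJ)/def2-SVP in the gas phase. The final pair of levels gives a reaction energy of 15.4 kcal/mol between the separate, relaxed molecules of the two sides, in electronic energy at M06-2X/def2-TZVP//B3LYP-D3(BJ)/def2-SVP in the gas phase and a reaction energy of 18.9 kcal/mol between the separate, relaxed molecules of the two sides, in electronic energy at ωB97M-V/def2-TZVP//B3LYP-D3(BJ)/def2-SVP in the gas phase.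

How far, then, does each level stand from the geometry's own for the barrier? Taking the levels in the order used above, set against B3LYP-D3(BJ)/def2-SVP, B3LYP/def2-SVP//B3LYP-D3(BJ)/def2-SVP moves the barrier, counted from the reactant at its lowest located minimum, by 0.5 kcal/mol: the two values count as about the same; both barriers are in electronic energy in the gas phase. With the basis set changed, set against B3LYP-D3(BJ)/def2-SVP, B3LYP-D3(BJ)/6-31G(d)//B3LYP-D3(BJ)/def2-SVP lowers the barrier, counted from the reactant at its lowest located minimum, by 2.5 kcal/mol; both barriers are in electronic energy in the gas phase. For the other functional on the original basis set, set against B3LYP-D3(BJ)/def2-SVP, PBE0-D3(BJ)/def2-SVP//B3LYP-D3(BJ)/def2-SVP raises the barrier, counted from the reactant at its lowest located minimum, by 6.5 kcal/mol; both barriers are in electronic energy in the gas phase. Of the final pair, set against B3LYP-D3(BJ)/def2-SVP, M06-2X/def2-TZVP//B3LYP-D3(BJ)/def2-SVP raises the barrier, counted from the reactant at its lowest located minimum, by 4.2 kcal/mol; both barriers are in electronic energy in the gas phase. Closing the series, set against B3LYP-D3(BJ)/def2-SVP, ωB97M-V/def2-TZVP//B3LYP-D3(BJ)/def2-SVP raises the barrier, counted from the reactant at its lowest located minimum, by 5.2 kcal/mol; both barriers are in electronic energy in the gas phase.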